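The bonds to be made and broken are those between the labelled atoms of `COC(=O)[C:7]1=[CH:1][CH:5]=[CH:4]C1.C[N:8]=[CH2:9]>>COC(=O)[C@:7]12C[C@H:4]([CH:5]=[CH:1]1)[CH2:9][N:8]2C`. As drawn, from left to right, this step is a hetero-Diels-Alder reaction of a diene with a heterodienophile. Two bonds form, C4-C9 and C7-N8, and no bond breaks outright.

The diene `COC(=O)[C:7]1=[CH:1][CH:5]=[CH:4]C1` is a five-membered carbon ring with double bonds at C1-C7 and C4-C5, joined through the single bond C5-C1. An unlabelled methylene group closes the ring between C4 and C7, so the diene ends at C7 and C4. These two ends are unlike as drawn: C7 bears the methyl ester group and no hydrogen, whereas C4 bears one hydrogen. C1 and C5 each bear one hydrogen. The heterodienophile `[CH2:9]=[N:8]C` is an imine with its double bond at C9-N8. N8 bears a methyl group and C9 bears two hydrogens.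

C9 is the atom that bonds to C4, and N8 is the atom that bonds to C7. Within the diene, C1-C7 drops to a single bond, C4-C5 drops to a single bond, and C5-C1 rises to a double bond. In the imine, C9-N8 drops to a single bond.

The product `COC(=O)[C@:7]12[CH:1]=[CH:5][C@H:4]([CH2:9][N:8]1C)C2` is bicyclic, with C7 and C4 as bridgeheads and stereocentres as drawn. Three bridges link them: the methylene group, the two-carbon unit C1-C5, and the unit N8-C9. C7 now bears the ester group and N8, and C4 bears C9. N8 is an amine nitrogen bonded to C7, C9 and its methyl group.

Electronic energies in the gas phase, barriers from the separated molecules; both levels on geometries from B3LYP-D3(BJ)/def2-SVP. The transition state computed for this step is the exo one. -8.7 kcal/mol: by so much this step's barrier moves from B3LYP/def2-SVP, 29.7 kcal/mol, to B3LYP-D3(BJ)/def2-SVP, 21.0 kcal/mol. Over 638 steps of the class, computed alike, that change has a median of -7.2 kcal/mol; its middle eight tenths run from -8.9 kcal/mol to -6.0 kcal/mol: this step lies inside that span. A next step of this class computed alike: its barrier at B3LYP/def2-SVP plus the class's median, give or take 1.7 kcal/mol, is what to expect at B3LYP-D3(BJ)/def2-SVP: it held in eight of ten or more of these steps. Held against this step: the sum, 22.5 kcal/mol, lies 1.5 kcal/mol from the barrier at B3LYP-D3(BJ)/def2-SVP, 21.0 kcal/mol: inside the allowance.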